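`[CH2:8]=[O+:9][O-:7].C[Si](C)(C)O[CH:1]=[CH2:5]`

Two bonds have to be made here, C8-C1 and O7-C5, and we write them into the reaction as it stands: `[CH2:8]=[O+:9][O-:7].C[Si](C)(C)O[CH:1]=[CH2:5]>>C[Si](C)(C)O[C@H:1]1[CH2:8][O:9][O:7][CH2:5]1`. Let us take the drawn structures one atom at a time. C8 is the methylene end of `[CH2:8]=[O+:9][O-:7]`, O9 is the middle atom of the dipole, and O7 is its other end. As drawn, O9 carries the positive charge and O7 the negative one. C1 is the alkene carbon of `[CH2:5]=[CH:1]O[Si](C)(C)C` that bears the trimethylsiloxy group, and C5 is the methylene end of that alkene. C8-O9 drops to a single bond, and C1-C5 drops to a single bond. C8 ends up bonded to C1 and O9, and C5 to C1 and O7, while O7 stays bonded to O9.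

As drawn, from left to right, this step is a 1,3-dipolar cycloaddition of a carbonyl oxide to an alkene.

The product as drawn, `C[Si](C)(C)O[CH:1]1[CH2:8][O:9][O:7][CH2:5]1`, is a five-membered ring that carries the trimethylsiloxy group, and it has no formal charges. Going round the ring we read C1, C8, O9, O7, C5. The calculation has this step pass through an exo transition state. We have things to ask of the path, and we take them in turn, moving from the reactant end to the product end.

What follows is electronic energy at B3LYP-D3(BJ)/def2-SVP in the gas phase wherever nothing else is named, with each barrier counted from the complex of the two partners. The bond orders are of Wiberg's kind, in the IAO basis.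

What do C8-C1 and O7-C5 look like on the way up to the transition state? In the calculation, 25% into the stretch of the path in which the bonds change, the electronic energy at B3LYP-D3(BJ)/def2-SVP in the gas phase stands at 5.1 kcal/mol above the complex of the two partners; C8-C1 is 2.53 Å long (bond order 0.13), O7-C5 is 2.47 Å long (0.13).

Where does the transition state lie? The transition state lies at 41% of the stretch of the path in which the bonds change.

And how high does it stand? The calculation places there a barrier in electronic energy above the complex of the two partners at B3LYP-D3(BJ)/def2-SVP in the gas phase that comes to 6.3 kcal/mol. Next to it we write a barrier in electronic energy above the complex of the two partners at ωB97M-V/def2-TZVP//B3LYP-D3(BJ)/def2-SVP in the gas phase that comes to 8.1 kcal/mol.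

How far have the bond changes come at that transition state? Judged by how far the bond changes have come at the transition state, 26% on average (under 40% early, over 60% late), the transition state is early; the per cent of the stretch says where it lies on the way, which is another measure. The path runs in one stage.

And what do C8-C1 and O7-C5 look like on the other side of the transition state? In the optimised path, 50% into the stretch of the path in which the bonds change, the electronic energy at B3LYP-D3(BJ)/def2-SVP in the gas phase stands at 5.4 kcal/mol above the complex of the two partners; C8-C1 is 2.21 Å long (bond order 0.38), O7-C5 is 2.18 Å long (0.35). At 50% of that stretch the path is not yet at its end: the energy there lies 59.0 kcal/mol above the minimum at the product end of the path. For the whole path the calculation gives a reaction energy in electronic energy between the minima at the two ends of the path at B3LYP-D3(BJ)/def2-SVP in the gas phase that comes to -53.6 kcal/mol.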